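Notes on one change, starting from the drawings. The diene `[CH2:2]=[CH:9][C:1](=[CH2:7])C1CC1` carries a cyclopropyl group on C1, and the diene `[CH2:2]=[CH:9][C:1](=[CH2:7])S(C)(=O)=O` carries a methylsulfonyl group on the same carbon. Both add to the alkyne `N#C[C:6]#[C:3]C#N`, which has a cyano group on C6 and another on C3. Nothing else differs between the two reactions. C1 is an internal diene carbon, bonded to the terminus C7 and to C9, and C9 is bonded to the terminus C2. The two bonds that form are C2-C6 and C7-C3, closing the six-membered ring of the product. The varied group sits on an atom that forms no new bond, next to the terminus C7.

The forecaster reasoned that an alkyne this poor in electrons would make the barrier hang mainly on the diene's occupied frontier orbital. A cyclopropyl group should act as a weak donor, raising that orbital and putting density at the termini. A methylsulfonyl group should do the opposite, pulling density out of the diene and lowering that orbital. The forecaster concluded that the cyclopropyl member would have the lower barrier, and it guessed a size for the gap.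

Energies are given in electronic energy at ωB97M-V/def2-TZVP//B3LYP-D3(BJ)/def2-SVP in the gas phase, unless something else is named, and a barrier is counted from the separated molecules. On the direction of the effect, the blind forecast that the cyclopropyl member would have the lower barrier holds: the barrier in electronic energy above the separated molecules at ωB97M-V/def2-TZVP//B3LYP-D3(BJ)/def2-SVP in the gas phase for the methylsulfonyl member, 15.7 kcal/mol, is higher than that for the cyclopropyl member, 13.9 kcal/mol. The blind forecast of 4.0 kcal/mol for the gap by which the cyclopropyl member would lie below the other, both barriers taken in electronic energy above the separated molecules at ωB97M-V/def2-TZVP//B3LYP-D3(BJ)/def2-SVP in the gas phase, came out 2.2 kcal/mol too large. Set side by side in the calculation, the barrier in electronic energy above the separated molecules at ωB97M-V/def2-TZVP//B3LYP-D3(BJ)/def2-SVP in the gas phase of the methylsulfonyl member lies 1.8 kcal/mol above that of the cyclopropyl member.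

The optimised structures come next, one bond at a time. The group stands on C1, and C1 is bonded to C7. The bond to ask about now is C7-C3. In the computed structures, C7-C3 at the transition state of the cyclopropyl member, 2.22 Å, is shorter than that bond at the transition state of the methylsulfonyl member, 2.30 Å. For C2-C6, C2-C6 at the transition state of the methylsulfonyl member, 2.34 Å, is shorter than that bond at the transition state of the cyclopropyl member, 2.46 Å.

Each member's own two lengths are worth writing down as well. C7-C3 at the transition state of the cyclopropyl member, 2.22 Å, is shorter than C2-C6, 2.46 Å, and C2-C6 at the transition state of the methylsulfonyl member, 2.34 Å, is longer than C7-C3, 2.30 Å.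

Next, the bond orders: bond orders are Wiberg bond orders in the IAO basis, at B3LYP-D3(BJ)/def2-SVP. At the transition state of the methylsulfonyl member, C7-C3 and C2-C6 are about equally far along. Across the pair, the mean share of their change in bond order that the two forming bonds have made at the transition state of the cyclopropyl member, 25%, and that at the transition state of the methylsulfonyl member, 26%, are about the same. On how evenly the two new bonds change, the synchronicity at the transition state of the methylsulfonyl member, 0.98, is larger than that at the transition state of the cyclopropyl member, 0.81. As for position along the path, the transition state is early in both members. At the end of the step, the reaction energy in electronic energy between the separate, relaxed molecules of the two sides at ωB97M-V/def2-TZVP//B3LYP-D3(BJ)/def2-SVP in the gas phase for the cyclopropyl member, -72.6 kcal/mol, and that for the methylsulfonyl member, -72.3 kcal/mol, are about the same.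

Which distance at the transition state goes along with the barrier in this pair?

In this pair the lower barrier in electronic energy above the separated molecules at ωB97M-V/def2-TZVP//B3LYP-D3(BJ)/def2-SVP in the gas phase goes with the shorter C7-C3 distance at the transition state.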